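`C[N+:6](=[CH2:4])[CH-:9]/[CH:5]=[C:1](/c1ccccc1Cl)[CH3:8]`

The bond H8-C4 has to be made and the bond H8-C8 has to be broken in `C[N+:6](=[CH2:4])[CH-:9]/[CH:5]=[C:1](/c1ccccc1Cl)[CH3:8]>>C[N:6]([CH3:4])/[CH:9]=[CH:5]\[C:1](c1ccccc1Cl)=[CH2:8]`. As drawn, from left to right, this step is a [1,6] shift of hydrogen from a methyl group, cis to the dipole on the far carbon of the vinyl group, to the methylene end of a vinyl azomethine ylide, giving an N-methyl-1-aminodiene.

The drawn structures show which atoms take part. On the reactant side, C8 is a methyl carbon attached to C1, and it carries H8. C1 also bears a benzene ring with a chlorine next to the point of attachment, and a double bond joins C1 to C5. A single bond joins C5 to C9, which has a formal negative charge and is attached to N6. N6 has a formal positive charge, a methyl group of its own and a double bond to C4, a methylene carbon. The chain C8, C1, C5, C9, N6, C4 therefore links the carbon that gives up H8 to the carbon that takes it up, over six atoms. On the product side the formal charges are gone. C4 is a methyl carbon holding the former H8, C1 bears C8 as a methylene end, and C5 and C9 are joined by a double bond. The methyl group already on N6 and the ring with its chlorine appear on both sides alike. Bond orders are Wiberg bond orders in the IAO basis. As drawn, C8-C1 rises to a double bond, C5-C9 rises to a double bond, C1-C5 drops to a single bond and N6-C4 drops to a single bond.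

What remains open is the energy of this shift of H8 and the place of its transition state on the path. The path itself needs energies, and unless something else is named, an energy here is an electronic energy at B3LYP-D3(BJ)/def2-SVP in the gas phase and a barrier is counted from the minimum at the reactant end of the path. Where does the transition state lie? The transition state lies at 39% of the stretch of the path in which the bonds change. The atoms to look at there are H8, C4 and C8. 39% into the stretch of the path in which the bonds change, the electronic energy at B3LYP-D3(BJ)/def2-SVP in the gas phase stands at 3.0 kcal/mol above the minimum at the reactant end of the path; H8-C4 is 1.52 Å long (bond order 0.35), H8-C8 is 1.28 Å long (0.58). How high is the barrier that H8 has to pass? The calculation arrives at a barrier that comes to 3.0 kcal/mol above the minimum at the reactant end of the path, in electronic energy at B3LYP-D3(BJ)/def2-SVP in the gas phase. Beside it stands a barrier that comes to 5.4 kcal/mol above the minimum at the reactant end of the path, in electronic energy at ωB97M-V/def2-TZVP//B3LYP-D3(BJ)/def2-SVP in the gas phase. How far have H8-C4 and H8-C8 come at the transition state? The two forming and breaking bonds have made 33% of their change in bond order at the transition state, on average: by that measure (under 40% early, over 60% late) it is early; where it lies on the way, in per cent of the stretch, is another measure. Along the path the bonds change in one stage.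

Then the view turns again to H8-C4 and H8-C8. 95% into the stretch of the path in which the bonds change, the electronic energy at B3LYP-D3(BJ)/def2-SVP in the gas phase stands at 15.9 kcal/mol below the minimum at the reactant end of the path; H8-C4 is 1.11 Å long (bond order 0.88), H8-C8 is 1.94 Å long (0.06). From the point at 95% of that stretch the energy has 5.5 kcal/mol yet to fall to the minimum at the product end of the path. The calculation finds a reaction energy of -21.4 kcal/mol between the minima at the two ends of the path, in electronic energy at B3LYP-D3(BJ)/def2-SVP in the gas phase.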